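`C/[CH:10]=[CH:7]\Cl.Clc1ccc([C:2](=[O:6])[O:3][OH:5])cc1>>C[C@@H:10]1[C@H:7](Cl)[O:5]1.Clc1ccc([C:2]([OH:6])=[O:3])cc1`

`C/[CH:10]=[CH:7]\CC#N.Clc1ccc([C:2](=[O:6])[O:3][OH:5])cc1>>C[C@H:10]1[C@@H:7](CC#N)[O:5]1.Clc1ccc([C:2]([OH:6])=[O:3])cc1`

The two reactions drawn here belong to one class: read from left to right, each is an epoxidation of an alkene by a peracid (the Prilezhaev reaction).

Both reactions share one oxidant, the peracid `[O:6]=[C:2]([O:3][OH:5])c1ccc(Cl)cc1`. Its benzene ring carries a chlorine para to the peroxy acid group, in which C2 bears the carbonyl oxygen O6 and also O3, and O3 is joined to O5, which holds the hydrogen H5. Both alkenes share the double bond between C10 and C7, and in both C10 bears a methyl group and one hydrogen.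

The bond changes are the same in the two reactions. Three bonds form and two break. The outer peroxy oxygen O5 becomes attached to both alkene carbons: C10-O5 forms and C7-O5 forms. O5-O3 breaks and O5-H5 breaks, and H5 ends up on the carbonyl oxygen, where H5-O6 forms. C10-C7 drops to a single bond. In the peracid residue, C2-O6 drops to a single bond and O3-C2 rises to a double bond.

The one group that is changed sits directly on C7, itself one end of the C7-O5 bond that forms. In the chloro member, with the alkene `C/C=C\Cl`, that group is a chlorine atom. In the cyanomethyl member, with the alkene `C/C=C\CC#N`, it is a methylene carrying a cyano group.

The oxygen-transfer products are the epoxides `C[C@H]1O[C@H]1Cl` and `C[C@@H]1O[C@@H]1CC#N`, each with a three-membered ring of two carbons and one oxygen. The peracid leaves in both cases as para-chlorobenzoic acid, `O=C(O)c1ccc(Cl)cc1`.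

Either member's barrier starts from the separated molecules; the level and the medium stay the same throughout: B3LYP-D3(BJ)/def2-SVP, in the gas phase; one set of geometries, from B3LYP-D3(BJ)/def2-SVP, serves both kinds of energy, and the harmonic frequencies come from there too; no lower barrier is named where the two lie within 1.0 kcal/mol; a free energy here means 298.15 K and an ideal gas at 1 atm for every molecule; at the saddle point the two molecules move as one: of two molecules' translation and rotation only one molecule's is left, and the free energy counts that loss where the electronic energy does not.

In electronic energy one finds a barrier of 13.1 kcal/mol for the chloro member and of 11.0 kcal/mol for the cyanomethyl member; the gap is 2.1 kcal/mol, and the lower barrier is the cyanomethyl member's.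

The chloro member's barrier stands at 24.4 kcal/mol and the cyanomethyl member's at 22.3 kcal/mol in free energy; between the two lies a gap of 2.1 kcal/mol, the cyanomethyl member being the lower.

Between electronic energy and free energy the two barriers move by +11.3 kcal/mol (the chloro member) and +11.3 kcal/mol (the cyanomethyl member); the gap, the cyanomethyl member's barrier less the chloro member's, stays at -2.1 kcal/mol: no move, to the tenth.

Taking the counted pairs of the class together, 551 pairs of 404 reactions, the sizes of the moves have these medians: 10.9 kcal/mol for a barrier, 0.3 kcal/mol for a gap; for eight of ten gaps the move is 0.8 kcal/mol or less; among the 390 pairs with a called gap in electronic energy the order is the same in free energy for 361, the other way round for none and too close to call for 29; this pair is among those counted.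

For a further pair of this class, the gap in electronic energy carries over to free energy as it is, within 0.8 kcal/mol in eight cases of ten; against a gap's 0.3 kcal/mol, a barrier's own median move is 10.9 kcal/mol: twice as much or more; these numbers are on the change of the kind of energy alone, not on how true the harmonic treatment is.

The gap of this pair moves by 0.0 kcal/mol, which lies within the 0.8 kcal/mol of eight in ten; the cyanomethyl member has the lower barrier in electronic energy and in free energy alike: the order holds.

How often such an estimate holds was counted on some computed cases of the class; for further cases it may hold less often.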